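The reaction as drawn is `N#C[C:2]1=[CH:5][CH:10]=[CH:9][CH2:1][S:3](=O)(=O)[CH2:7]1>>N#C[C:2](/[CH:5]=[CH:10]\[CH:9]=[CH2:1])=[CH2:7].O=[S:3]=O`. Sulfur S3 carries two oxygen atoms and is bonded to two methylene carbons, C1 and C7. C7 is attached to C2, the ring carbon that bears the cyano group, and C1 is attached to C9. The ring of `N#C[C:2]1=[CH:5][CH:10]=[CH:9][CH2:1][S:3](=O)(=O)[CH2:7]1` holds seven atoms, six carbons and one sulfur. Between the two methylene carbons runs a chain of four carbons, C2, C5, C10 and C9, in which C5-C2 and C9-C10 are drawn double and C10-C5 is drawn single. Two bonds must break, C1-S3 and C7-S3, and the sulfur departs with both of its oxygen atoms as `O=S=O`. In the open chain `[CH2:1]=[CH:9]/[CH:10]=[CH:5]\[C:2](=[CH2:7])C#N`, C1-C9 rises to a double bond, C10-C5 rises to a double bond and C2-C7 rises to a double bond, while C9-C10 drops to a single bond and C5-C2 drops to a single bond. The cyano group stays on C2. The step drawn here, read from left to right, is a cheletropic loss of sulfur dioxide from a 2,7-dihydrothiepine 1,1-dioxide to a hexa-1,3,5-triene whose middle double bond is cis along the chain.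

How high is the saddle point between these two sides, what reaction energy belongs to the step, and how far do these numbers differ from one level of theory to another? The saddle point and the minima on both sides were optimised at B3LYP-D3(BJ)/def2-SVP in gas phase, and each other level named here is a single point on those geometries. Barriers are counted from the reactant at its lowest located minimum; unless something else is named they are given in electronic energy, in the gas phase, at B3LYP-D3(BJ)/def2-SVP. For the passage over the saddle point, the calculation finds a barrier of 21.0 kcal/mol in electronic energy above the reactant at its lowest located minimum at B3LYP-D3(BJ)/def2-SVP in the gas phase. The step as a whole carries an 11.7 kcal/mol reaction energy in electronic energy between the separate, relaxed molecules of the two sides at B3LYP-D3(BJ)/def2-SVP in the gas phase.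

What does a change of basis set alone do to these numbers? This single point yields a barrier of 23.3 kcal/mol in electronic energy above the reactant at its lowest located minimum at B3LYP-D3(BJ)/6-31G(d)//B3LYP-D3(BJ)/def2-SVP in the gas phase. For the whole step it yields a 14.8 kcal/mol reaction energy in electronic energy between the separate, relaxed molecules of the two sides at B3LYP-D3(BJ)/6-31G(d)//B3LYP-D3(BJ)/def2-SVP in the gas phase. Going from B3LYP-D3(BJ)/def2-SVP to B3LYP-D3(BJ)/6-31G(d)//B3LYP-D3(BJ)/def2-SVP, in electronic energy in the gas phase, raises the barrier, counted from the reactant at its lowest located minimum, by 2.3 kcal/mol.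

What does a change of both density functional and basis set do? The saddle point here comes out with a barrier of 36.9 kcal/mol in electronic energy above the reactant at its lowest located minimum at ωB97M-V/def2-TZVP//B3LYP-D3(BJ)/def2-SVP in the gas phase. The whole step now carries a 19.5 kcal/mol reaction energy in electronic energy between the separate, relaxed molecules of the two sides at ωB97M-V/def2-TZVP//B3LYP-D3(BJ)/def2-SVP in the gas phase. Going from B3LYP-D3(BJ)/def2-SVP to ωB97M-V/def2-TZVP//B3LYP-D3(BJ)/def2-SVP, in electronic energy in the gas phase, raises the barrier, counted from the reactant at its lowest located minimum, by 15.9 kcal/mol.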